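`COC(=O)c1ccc([C:4]#[CH:3])cc1.C1CO[BH:1]O1`

C4-B1 and C3-H1 have to be made and B1-H1 has to be broken in the reaction `COC(=O)c1ccc([C:4]#[CH:3])cc1.C1CO[BH:1]O1>>COC(=O)c1ccc([C:4](=[CH2:3])[B:1]2OCCO2)cc1`. The step drawn here, read from left to right, is a hydroboration of an alkyne by a free monomeric borane, boron and hydrogen adding to one side over four centres. The alkyne is a benzene ring with an ethynyl group and, on the opposite ring carbon, a methyl ester group. In the ethynyl group, C4 is the carbon bonded to the benzene ring and carries no hydrogen, while C3 is the terminal carbon and carries one hydrogen. The ester carbon is bonded directly to the ring, with a doubly bonded oxygen and a methoxy group on it. The borane is a five-membered ring of B1, two oxygen atoms and two methylene carbons; both oxygen atoms are bonded to B1, and the two methylene carbons link them. B1 has three bonds as drawn, two to these oxygen atoms and one to H1. Both reactants carry no formal charge. C4-C3, a triple bond in the alkyne, is drawn as a double bond in the product. In the product, C4 bears B1, the benzene ring and the double bond to C3, and C3 is a terminal methylene carbon whose two hydrogens are H1 and the one it carried from the start. On geometries from B3LYP-D3(BJ)/def2-SVP throughout: electronic energies in the gas phase, with barriers from the separated molecules. +3.5 kcal/mol: by so much this step's barrier moves from B3LYP-D3(BJ)/def2-SVP, 30.6 kcal/mol, to ωB97M-V/def2-TZVP, 34.1 kcal/mol. Among the 126 steps of its class computed alike the median move is +2.0 kcal/mol; between +1.1 kcal/mol and +3.4 kcal/mol lie eight of ten: this step lies over the upper end of that span. For a next step computed alike, put the ωB97M-V/def2-TZVP barrier at the B3LYP-D3(BJ)/def2-SVP barrier plus the class's median, allowance 1.4 kcal/mol: eight of ten or more of the counted steps lay inside. If nothing is added, this step's barrier at B3LYP-D3(BJ)/def2-SVP is 3.5 kcal/mol off the one at ωB97M-V/def2-TZVP; the sum with the median, 32.6 kcal/mol, is 1.5 kcal/mol off, outside the allowance. This step is one of the 126 steps counted.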